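Start with the groups at the reacting atoms, and keep the drawing in front of you: `CC(=O)Oc1ccc[c:6]([O:9][C:7](C)=[S:5])c1>>CC(=O)Oc1ccc[c:6]([S:5][C:7](C)=[O:9])c1`. The step drawn here, read from left to right, is a 1,3 shift of an aryl group from oxygen to sulfur in O-aryl thiono compounds.

What sits at C6 on the left? C6 is a carbon of a benzene ring, it carries no hydrogen, and its one substituent is O9. You will see that O9 links C6 to C7, and that C7 bears a methyl group and a double bond to S5, whose one partner is C7. Which molecule is that? It is a thiono ester of acetic acid, bound to the ring through oxygen. What else is on the ring? One ring carbon separates C6 from the carbon that carries an acetoxy group, and both ring neighbours of C6 carry hydrogen.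

And on the right? Here you have a thioester of acetic acid, bound to the ring through sulfur: S5 links C6 to C7, and C7 bears the methyl group and a double bond to O9, whose one partner is C7. Which bonds differ? The new bond is C6-S5, and C6-O9 is lost. O9-C7 rises to a double bond, and C7-S5 drops to a single bond.

The geometries come from B3LYP-D3(BJ)/def2-SVP and stay the same at both levels; by reaction energy is meant the difference between the reactant and the product, each at its lowest located minimum; the energies are electronic, in the gas phase. For this step the calculation gives a reaction energy of -10.7 kcal/mol at B3LYP-D3(BJ)/def2-SVP and of -12.3 kcal/mol at ωB97M-V/def2-TZVP: the reaction energy shifts by -1.6 kcal/mol. Within the class, over 253 counted steps, the median shift is -1.4 kcal/mol, with eight of ten between -1.9 kcal/mol and -1.0 kcal/mol; this step, one of those counted, lies inside that span. With a further step of this class in hand, the reaction energy at ωB97M-V/def2-TZVP is estimated as the one at B3LYP-D3(BJ)/def2-SVP less 1.4 kcal/mol; 0.5 kcal/mol is the margin, that span's farthest reach from its median; what the margin covers is the shift's spread among the counted steps, not the error of either level. Worked on this step, -10.7 kcal/mol less 1.4 kcal/mol makes -12.1 kcal/mol; the value computed at ωB97M-V/def2-TZVP is -12.3 kcal/mol; the difference, 0.2 kcal/mol, is inside the margin; the rule aside, 1.6 kcal/mol separates the value at B3LYP-D3(BJ)/def2-SVP from the value at ωB97M-V/def2-TZVP.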